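Which bonds must be made and broken in `C/[N:6]=[C:9](\C)[O:8][C:7](=O)c1ccco1>>C[N:6]([C:9](C)=[O:8])[C:7](=O)c1ccco1`, and what barrier does the calculation give for this step? The step drawn here, read from left to right, is a Mumm rearrangement.

The bond N6-C7 has to be made and the bond O8-C7 has to be broken. Each of these two bonds ends on C7, the carbonyl carbon of the acyl group, so this carbon changes its partner from O8 to N6. In the same step, C9-O8 rises to a double bond and C9-N6 drops to a single bond. N6 and O8 are both bonded to C9, so the atom that C7 leaves and the atom that it joins are separated by that one carbon.

The reactant is an open-chain isoimide. Its chain runs from a methyl group on N6, through the double bond between N6 and C9, to O8 and on to C7. C9 carries another methyl group, and the two methyl groups are drawn on the same side of that double bond. Besides O8, C7 carries its carbonyl oxygen and a furan ring, joined through the ring carbon next to the ring oxygen. This ring has five atoms, one of them oxygen, and it stands outside the bonds that change. Reactant and product are neutral isomers.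

The product is an imide: the new N6-C7 bond gives N6 three carbon neighbours, namely its methyl group, C9 and C7, and O8 is now a carbonyl oxygen on C9, which bears its methyl group.

Both barriers are electronic energies in the gas phase, counted from the reactant at its lowest located minimum, on geometries from B3LYP-D3(BJ)/def2-SVP. +0.6 kcal/mol: by so much this step's barrier moves from B3LYP-D3(BJ)/def2-SVP, 19.4 kcal/mol, to B3LYP-D3(BJ)/def2-TZVP, 20.0 kcal/mol. Among the 96 steps of its class computed alike the median move is -0.1 kcal/mol; between -0.6 kcal/mol and +0.5 kcal/mol lie eight of ten: this step lies over the upper end of that span. A small median move, -0.1 kcal/mol: what counts on a next step of this class computed alike is the allowance, 0.6 kcal/mol around the barrier at B3LYP-D3(BJ)/def2-SVP with the median added: it held in eight of ten or more of these steps. On this step itself 19.4 kcal/mol with the median added gives 19.3 kcal/mol, 0.7 kcal/mol from the 20.0 kcal/mol at B3LYP-D3(BJ)/def2-TZVP: outside that allowance; taken as it is, the barrier at B3LYP-D3(BJ)/def2-SVP misses that at B3LYP-D3(BJ)/def2-TZVP by 0.6 kcal/mol; this step is one of the 96 steps counted.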